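The reacting atoms sit in `[c:1]1(c2C[C@@]([C@H]3CCC(=CC3)C)(Oc2cc(C=O)c1)C)[O-:3].[Br:4][CH2:8]C=C>>C1[C@@H]([C@]2(Oc3c(C2)[c:1]([O:3][CH2:8]C=C)cc(C=O)c3)C)CCC(=C1)C.[Br-:4]`. O3 carries the negative charge and is bonded to C1, a carbon of the benzene ring. A formyl group sits on the same ring, meta to O3. That ring is fused to a five-membered ring holding an oxygen atom. The five-membered ring bears a methyl group and a methylcyclohexenyl group. C8 is a methylene carbon that bears Br4, and its other neighbour is a vinyl group.

Which bonds must change? O3-C8 forms and C8-Br4 breaks, and the bromine leaves as bromide. The step is a displacement of halide from an alkyl halide by an aryloxide.

What should the groups do to this step? The forecaster reasoned that the charge on O3 would be spread into the ring and that the oxygen would be a weak nucleophile. The forecaster argued that the vinyl group next to C8 would lower the barrier below that of a simple primary bromide. Bromide was thought to be a good leaving group. The forecaster concluded that the step should release energy and that its transition state should be somewhat early to central. It thought that C8-Br4 would be stretched and that O3-C8 would be long there. The forecaster reasoned that the transition state would lie near the energy of the separated partners.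

How long are the two bonds at the transition state? For the two drawn sides, the computation gives a C8-Br4 length of 1.98 Å at the path's start and O3-C8 at 1.45 Å at the path's product end. The structure between them has 2.14 Å for O3-C8 and 2.44 Å for C8-Br4 in the transition structure. For the forming bond, the forecast of 2.03 Å for O3-C8 ended up 0.11 Å too short. The guess of 2.33 Å for C8-Br4 turned out 0.11 Å too short.

How much bonding goes with these distances? Bond orders (Wiberg) and charges were taken from GFN2-xTB. The computed structure shows an O3-C8 bond order of 0.25 at the saddle point and a C8-Br4 bond order of 0.49. Where O3 joins the ring, it shows a C1-O3 bond order of 1.33.

Which partner gives electrons? The substrate has given up charge at the transition state, and the allyl bromide has taken up charge at the saddle point.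

How high is the step? The scale is gas-phase electronic energy, from the complex of both partners, unless noted. The neural network potential OrbMol v2 yielded both energies and geometries. The computation yields a barrier that comes to 13.4 kcal/mol. The blind forecast of 12.0 kcal/mol for the barrier was 1.4 kcal/mol too low. The barrier rests on one initial conformer. The potential stands in for ωB97M-V with def2-TZVPD.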